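Let us put the step on the board, `Cl[B:7](Cl)[C@@H:2]1[CH:3]=[CH:9][CH:4]=[CH:6]1>>Cl[B:7](Cl)[C@H:3]1[CH:2]=[CH:6][CH:4]=[CH:9]1`, and start with the bonds: B7-C3 has to form and B7-C2 has to break. The boron atom B7 carries two chlorines and is bonded to C2 of a five-membered carbon ring, and C3 is a ring neighbour of C2. As drawn on the left, the ring has two double bonds, C3-C9 and C4-C6, and C2 is its one saturated carbon. Reading across to the right, C3-C9 drops to a single bond and C4-C6 drops to a single bond, while C2-C6 rises to a double bond and C9-C4 rises to a double bond. The step drawn here, read from left to right, is a [1,5]-sigmatropic shift of a boryl group around a cyclopentadiene ring. The molecules on the two sides of this step are the same, though atoms have changed places: the step is degenerate.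

The saddle point and the minima on both sides were optimised at B3LYP-D3(BJ)/def2-SVP, and each other level we look at is a single point on those structures. How high does the saddle point stand above the reactant? How far does that number differ from level to level? What does the dispersion term do to it on its own? For the energies, what follows is electronic energy at B3LYP-D3(BJ)/def2-SVP in the gas phase wherever nothing else is named, with each barrier counted from the reactant at its lowest located minimum.

Let us take the dispersion term by itself to begin with. At B3LYP-D3(BJ)/def2-SVP, in electronic energy, the D3(BJ) dispersion term moves the barrier, counted from the reactant at its lowest located minimum, by 0.4 kcal/mol, which counts as about the same. Now we step away to a different functional and basis set. Going from B3LYP-D3(BJ)/def2-SVP to M06-2X/6-31G(d)//B3LYP-D3(BJ)/def2-SVP, in electronic energy in the gas phase, lowers the barrier, counted from the reactant at its lowest located minimum, by 2.7 kcal/mol. Then we write up the remaining single point, with its own functional and a triple-zeta basis set. Going from B3LYP-D3(BJ)/def2-SVP to ωB97M-V/def2-TZVP//B3LYP-D3(BJ)/def2-SVP, in electronic energy in the gas phase, moves the barrier, counted from the reactant at its lowest located minimum, by 0.2 kcal/mol, which counts as about the same.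

With those shifts on the board, we can write the barriers themselves beside them, level by level. Keeping the structures of the saddle point and of the minima on both sides as B3LYP-D3(BJ)/def2-SVP gave them, the barrier in electronic energy above the reactant at its lowest located minimum in the gas phase is 6.5 kcal/mol at B3LYP-D3(BJ)/def2-SVP, 6.9 kcal/mol at B3LYP/def2-SVP, 3.8 kcal/mol at M06-2X/6-31G(d) and 6.7 kcal/mol at ωB97M-V/def2-TZVP.

Now we set the two sides of the step against each other, taking the levels in the same sequence. The calculation has a reaction energy in electronic energy between the separate, relaxed molecules of the two sides at B3LYP-D3(BJ)/def2-SVP in the gas phase that comes to 0.0 kcal/mol. Next to it we write a reaction energy in electronic energy between the separate, relaxed molecules of the two sides at B3LYP/def2-SVP//B3LYP-D3(BJ)/def2-SVP in the gas phase that comes to 0.0 kcal/mol. Then comes a reaction energy in electronic energy between the separate, relaxed molecules of the two sides at M06-2X/6-31G(d)//B3LYP-D3(BJ)/def2-SVP in the gas phase that comes to 0.0 kcal/mol. The board closes with a reaction energy in electronic energy between the separate, relaxed molecules of the two sides at ωB97M-V/def2-TZVP//B3LYP-D3(BJ)/def2-SVP in the gas phase that comes to 0.0 kcal/mol.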